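`C[O:3][C:7](C)(C)[C@H:6](O)[C:2]#N`

Bonds to make and break: C7-C2, C6-O3, C6-C2 and C7-O3, in `C[O:3][C:7](C)(C)[C@H:6](O)[C:2]#N>>C[O:3][C@H:6](O)[C:7](C)(C)[C:2]#N`. In this step a carbon-carbon bond forms, a carbon-oxygen bond forms, a carbon-carbon bond breaks and a carbon-oxygen bond breaks; the steps of its class, steps that start from one molecule, taken from two public data sets and computed anew, all share this pattern of bonds between the same elements. The sorting looks at the changing bonds and at which of them share an atom, at nothing beyond in the molecule; the members hold up to 10 non-hydrogen atoms.

The reactant is a single neutral molecule built on the two neighbouring carbons C6 and C7. C7 has no hydrogen: it bears two methyl groups, O3 and C6. O3 is the oxygen of a methoxy group, and it links that group's methyl carbon to C7. C6 is the stereocentre of the drawing, and it bears a hydroxyl group, one hydrogen, C7 and C2. C2 is the carbon of the cyano group, triply bonded to its nitrogen. On the cyano side, C6-C2 breaks and C7-C2 forms, with C2 as the shared atom. On the methoxy side, C7-O3 breaks and C6-O3 forms, with O3 as the shared atom. The reacting atoms C2, C6, C7 and O3 form a ring of four atoms at the saddle point. The product carries two oxygens on C6, the methoxy oxygen O3 and the hydroxyl oxygen, along with one hydrogen; C7 now bears the cyano group and two methyl groups, and no oxygen.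

The two barriers told here count from the minimum at the reactant end of the path; in this class one molecule passes through the saddle point; all at B3LYP-D3(BJ)/def2-SVP in the gas phase, the geometries and harmonic frequencies too. The zero-point energy is the vibrational energy left at absolute zero; the saddle point's share less the starting point's is added to the electronic barrier. This step's barrier: 80.6 kcal/mol in electronic energy, 77.4 kcal/mol with zero-point energy; the correction is -3.2 kcal/mol. 92 steps counted for the class: a median correction of -4.3 kcal/mol, four in five between -5.2 kcal/mol and -3.1 kcal/mol; this step's correction lies inside that range. With only the electronic barrier of a further step in hand: take off 4.3 kcal/mol, keep 1.2 kcal/mol as margin; at least four of five counted steps lay inside. Applied here the rule yields 76.3 kcal/mol, the calculation 77.4 kcal/mol; that leaves 1.1 kcal/mol, which is inside the margin.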